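A: Read the reactant first: `CNC(=O)[C:2](=[CH2:4])/[CH:11]=[CH:6]\[CH:3]=[CH:9]/[CH3:10]`. C4 is a methylene end on C2, and C2 also carries the methylamide group. At the other end of the chain, C10 is a methyl carbon on C9, and H10 is one of its hydrogens.

B: And what does the step do to those two ends?

A: As drawn, the step is `CNC(=O)[C:2](=[CH2:4])/[CH:11]=[CH:6]\[CH:3]=[CH:9]/[CH3:10]>>CNC(=O)/[C:2]([CH3:4])=[CH:11]/[CH:6]=[CH:3]\[CH:9]=[CH2:10]`. H10-C10 breaks and H10-C4 forms. C4 becomes a methyl carbon on C2, and C10 becomes a methylene end.

B: What about the carbons between them?

A: C4, C2, C11, C6, C3, C9 and C10 make up one chain of seven carbons. C10-C9, C3-C6 and C11-C2 each rise to a double bond, while C9-C3, C6-C11 and C2-C4 each drop to a single bond. As drawn, from left to right, this step is a [1,7]-sigmatropic hydrogen shift.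

B: What would one expect from these structures alone?

A: The forecaster reasoned that no intermediate would be needed. It expected H10 to be shared between C10 and C4 at the saddle. The forecaster concluded that H10-C10 would stretch and H10-C4 would form in concert. It expected the transition state to lie roughly midway. The path should be a single smooth stage. The forecaster argued that breaking a bond at a methyl carbon and forming one at a methylene end should both be relatively easy. It guessed a value for the barrier on that reasoning.

B: Then let us follow the path. What are the terms?

A: For the numbers, unless something else is named, an energy here is an electronic energy at B3LYP-D3(BJ)/def2-SVP in the gas phase, and a barrier is counted from the minimum at the reactant end of the path. Bond orders are Wiberg bond orders in the IAO basis and charges are IAO charges.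

B: Where does H10 stand between C4 and C10 in mid-path?

A: 50% into the stretch of the path in which the bonds change, the electronic energy at B3LYP-D3(BJ)/def2-SVP in the gas phase stands at 15.9 kcal/mol above the minimum at the reactant end of the path; H10-C4 is 1.41 Å long (bond order 0.39), H10-C10 is 1.32 Å long (0.52).

B: Where does the transition state lie?

A: The transition state comes at 52% of the stretch of the path in which the bonds change. The blind forecast that the transition state would be central holds: judged by how far the bond changes have come at the transition state, 50% on average (under 40% early, over 60% late), the transition state is central; the per cent of the stretch says where it lies on the way, which is another measure.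

B: How high is the barrier?

A: The calculation gives a barrier in electronic energy above the minimum at the reactant end of the path at ωB97M-V/def2-TZVP//B3LYP-D3(BJ)/def2-SVP in the gas phase that comes to 24.0 kcal/mol. Beside it stands a barrier in electronic energy above the minimum at the reactant end of the path at B3LYP-D3(BJ)/def2-SVP in the gas phase that comes to 16.0 kcal/mol. The blind forecast of 22.0 kcal/mol for the barrier in electronic energy above the minimum at the reactant end of the path at B3LYP-D3(BJ)/def2-SVP in the gas phase came out 6.0 kcal/mol too high.

B: Do H10-C10 and H10-C4 change together or one after the other?

A: H10-C4 reaches half of its change at 53% of the stretch of the path in which the bonds change, and H10-C10 reaches half of its change at 52% of that stretch. H10-C10 and H10-C4 are about equally far along at the transition state. On the sequence, the blind forecast that the two bonds would change together along the path is left without a verdict here. The forecast that the path would run in one stage holds: along the path the bonds change in one stage.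

B: What do C4 and C10 hold of H10 further on?

A: 96% into the stretch of the path in which the bonds change, the electronic energy at B3LYP-D3(BJ)/def2-SVP in the gas phase stands at 4.8 kcal/mol above the minimum at the reactant end of the path; H10-C4 is 1.11 Å long (bond order 0.87), H10-C10 is 1.94 Å long (0.06). At 96% of that stretch the path is not yet at its end: the energy there lies 4.4 kcal/mol above the minimum at the product end of the path. The step has a reaction energy in electronic energy between the minima at the two ends of the path at B3LYP-D3(BJ)/def2-SVP in the gas phase that comes to 0.4 kcal/mol.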